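`C/[N+:6]([CH2-:1])=[CH:2]\[C:8](C)=O.c1ccc([C:9]#[CH:3])nc1>>C[N:6]1[CH2:1][CH:3]=[C:9](c2ccccn2)[C@@H:2]1[C:8](C)=O`

`C/[N+:6]([CH2-:1])=[CH:2]\[C:8](C)=O.CO[C:9]#[CH:3]>>CO[C:9]1=[CH:3][CH2:1][N:6](C)[C@@H:2]1[C:8](C)=O`

The two reactions shown share their class: either one, taken from left to right as drawn, is a 1,3-dipolar cycloaddition of an azomethine ylide to an alkyne.

The 2-pyridyl member and the methoxy member share their azomethine ylide on the left-hand side: C1 is a methylene end with a formal negative charge, N6 bears the formal positive charge and a methyl group, and N6 is double-bonded to C2, which carries the acetyl group through C8. Beside the ylide stands a terminal alkyne in each member, with a triple bond between C9 and C3 and a hydrogen on C3. The right-hand side of each reaction is one neutral molecule, whose ring has five atoms: N6, C1, C3, C9 and C2. Two bonds form, the same in both members: C2-C9 and C1-C3. No bond is gone outright: C9-C3 is a double bond on the right-hand side, the carbon-nitrogen double bond of the ylide is a single bond there, and both formal charges have disappeared. C2 is drawn as a stereocentre on that side. The one group changed is the one on C9. In the 2-pyridyl member it is a pyridine ring, joined to C9 through the ring carbon beside the ring nitrogen; in the methoxy member it is a methoxy group, joined to C9 through its oxygen. On both sides of each reaction this group stands directly on C9, an atom whose bonds change.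

Which member has the lower, that is the more negative, reaction energy is said only for differences above 1.0 kcal/mol; both reaction energies are defined alike: the difference between the separate, relaxed molecules of the two sides, with the left-hand side subtracted; the reaction energies compared are electronic ones, for the gas phase; the same structures, those optimised at B3LYP-D3(BJ)/def2-SVP, are used at both levels.

At M06-2X/def2-TZVP, -73.1 kcal/mol is computed as the reaction energy of the 2-pyridyl member, -77.5 kcal/mol as that of the methoxy member; the methoxy member's reaction energy is the lower of the two, by 4.4 kcal/mol.

At ωB97M-V/def2-TZVP the reaction energy of the 2-pyridyl member is -79.1 kcal/mol and that of the methoxy member -83.6 kcal/mol: a difference of 4.5 kcal/mol, and the methoxy member lies lower.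

Run the methoxy member's reaction forwards and the 2-pyridyl member's backwards, on paper: the energy of that exchange is the methoxy member's reaction energy less the 2-pyridyl member's.

As the level changes, the 2-pyridyl member's reaction energy shifts by -6.0 kcal/mol, the methoxy member's by -6.1 kcal/mol: the difference goes from -4.4 kcal/mol to -4.5 kcal/mol, a change of 0.1 kcal/mol.

Within the class (876 counted pairs from 582 reactions), 0.4 kcal/mol is the median size of a difference's change, 5.6 kcal/mol that of a reaction energy's shift; in eight pairs out of ten the change is 0.9 kcal/mol or less; a lower member can be named at M06-2X/def2-TZVP in 762 pairs: at ωB97M-V/def2-TZVP the same member is lower in 750, the other in none, and the call is too close in 12; the pairs counted for the class include this pair.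

If a pair is a new one of this class, take the difference at ωB97M-V/def2-TZVP to be its value at M06-2X/def2-TZVP: within 0.9 kcal/mol of that value eight times out of ten; the ranking is kept in 750 of 762 ranked pairs; single reaction energies are shifted at least twice as much, 5.6 kcal/mol against 0.4 kcal/mol in the median; whether either level is right in itself, these counts do not say.

Held against that rule, this pair's difference changes by 0.1 kcal/mol, within the rule's 0.9 kcal/mol; and the methoxy member keeps the lower reaction energy from M06-2X/def2-TZVP to ωB97M-V/def2-TZVP.

How often such an estimate holds was counted on some computed cases of the class; for further cases it may hold less often.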